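Begin at the reactant end of the path, before any bond has started to change. The reaction as drawn is `C=CC[N+:3](=[CH2:2])[O-:1].Cl[C:7]#[CH:6]>>C=CC[N:3]1[CH2:2][C:7](Cl)=[CH:6][O:1]1`.

As drawn, from left to right, this step is a 1,3-dipolar cycloaddition of a nitrone to an alkyne.

What are the two molecules at this end? In the nitrone, N3 carries a formal positive charge. It holds a double bond to the methylene carbon C2 and a single bond to O1, and O1 carries a formal negative charge. In the alkyne, a triple bond joins C7 and C6.

What does each reacting atom bear? C2 bears two hydrogens, and its one bond to a heavy atom is the bond to N3. N3 bears an allyl group, attached through that group's methylene carbon. O1 bears no further group. On the alkyne the two ends differ: C7 bears a chlorine atom and C6 bears a hydrogen atom.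

Which new bonds appear, and between which atoms? Two bonds form. C2-C7 is a new bond from the methylene carbon of the nitrone to the chlorine-bearing carbon of the alkyne. O1-C6 is a new bond from the oxygen of the nitrone to the hydrogen-bearing carbon of the alkyne. No bond breaks as drawn.

What becomes of the bonds already present? C2-N3 drops to a single bond. C7-C6 drops to a double bond. N3 and O1 are joined by a single bond in both drawings, and the product keeps that link.

What does the product look like? It is one molecule with a ring that runs from O1 through N3, C2, C7 and C6 and back to O1. The formal charges of the nitrone are gone from it. C2 is now a ring methylene, N3 still bears the allyl group, C7 still bears the chlorine atom, and C6 still bears its hydrogen atom. The double bond of the allyl group is drawn the same on both sides of the reaction.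

What lies between the two ends? A single saddle point, at which the reacting atoms form a ring of five atoms: O1, N3, C2, C7 and C6.

How far a bond has come means the share that it has made of its change in Wiberg bond order between the path's two ends; energies are electronic, at B3LYP-D3(BJ)/def2-SVP, in the gas phase, counted from the complex of the two partners. The step has a barrier of 14.5 kcal/mol and a reaction energy of -48.3 kcal/mol. At the saddle point C2-C7 measures 2.20 Å (bond order 0.32) and O1-C6 measures 2.18 Å (bond order 0.29). 29%: so far, on the mean, the two forming bonds have come at the saddle point; over 223 steps of the class, computed alike, the median is 31%, and the middle eight tenths run from 28% to 33%: this step lies at the lower edge of that span, within a point of its end. Of these steps the half with a reaction energy of -43.3 kcal/mol or under has its saddle points at a median of 29%, the other half at 32%: in this class the bonds have come less far at the saddle points of the more downhill steps; this step is of the more downhill half. Its class beside two others computed alike, in the order of their median reaction energies; each gives that median and the median of how far the bonds have come at the saddle points: this step's class, 223 steps: -43.3 kcal/mol, 31%; a Wolff rearrangement, 90 steps: -23.2 kcal/mol, 40%; a Chugaev elimination, 42 steps: +2.6 kcal/mol, 45%. Within 3 points of the median of this step's class: there lie eight of ten or more of its steps, and so much a next step of the class has to allow for; less far the more downhill that next step is. At the more reliable ωB97M-V/def2-TZVP the median reaction energy for the Wolff rearrangement would be about -33 kcal/mol in place of -23.2 kcal/mol.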